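`O=C1CC/[N+:2](=[CH:8]\c2ccccc2)[N-:9]1.[CH2:5]=[O:4]`

Two bonds have to be made here, C8-O4 and N9-C5, and no drawn sigma bond has to be broken. In the drawing, C8-N2 drops to a single bond, and O4-C5 drops to a single bond as well. The whole step as drawn is `O=C1CC/[N+:2](=[CH:8]\c2ccccc2)[N-:9]1.[CH2:5]=[O:4]>>O=C1CC[N:2]2[C@H:8](c3ccccc3)[O:4][CH2:5][N:9]12`. The step drawn here, read from left to right, is a 1,3-dipolar cycloaddition of an azomethine imine to a carbonyl group.

The left-hand partner carries a five-membered ring of three carbons and two adjacent nitrogens. N2 bears the formal positive charge and N9 the formal negative charge. N2 stands in the drawn double bond to C8, and C8 carries a phenyl group and one hydrogen. N9 is joined to N2 and to the carbon of the ring carbonyl group. The other partner is formaldehyde, whose carbon C5 and oxygen O4 are the two atoms taken up by the left-hand partner. The drawing fixes the pairing: O4 goes to C8, and C5 goes to N9. The phenyl group and the ring carbonyl group appear unchanged on both sides of the arrow. The product holds two five-membered rings that share one bond. In it the formal charges on N2 and N9 are gone, and C8 is a stereocentre, drawn with one configuration.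

What the drawing leaves open is the energy along this path and the position of its saddle point. For the numbers that come next, the level is B3LYP-D3(BJ)/def2-SVP in the gas phase, the energies are given in electronic energy and a barrier is counted from the complex of the two partners, unless something else is named. Likewise, by bond order is meant the Wiberg bond order in the IAO basis, by charge the IAO charge.

The pairs to watch are C8 with O4 and N9 with C5. 27% of the way along the stretch of the path in which the bonds change, the electronic energy at B3LYP-D3(BJ)/def2-SVP in the gas phase lies 5.1 kcal/mol above the complex of the two partners; C8-O4 measures 2.32 Å (bond order 0.11), N9-C5 measures 2.15 Å (0.27).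

Where does the transition state lie? The transition state is reached at 51% of the stretch of the path in which the bonds change. How high does the energy stand there? The calculation gives a barrier of 8.9 kcal/mol above the complex of the two partners, in electronic energy at B3LYP-D3(BJ)/def2-SVP in the gas phase. The same saddle point carries a barrier of 7.3 kcal/mol above the complex of the two partners, in electronic energy at ωB97M-V/def2-TZVP//B3LYP-D3(BJ)/def2-SVP in the gas phase. How far have the two forming bonds come at that point? The two forming bonds have made 41% of their change in bond order at the transition state, on average: by that measure (under 40% early, over 60% late) it is central; where it lies on the way, in per cent of the stretch, is another measure. Along the path the bonds change in one stage.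

Beyond the saddle point the bonds to read are again C8-O4 and N9-C5. 99% of the way along the stretch of the path in which the bonds change, the electronic energy at B3LYP-D3(BJ)/def2-SVP in the gas phase lies 11.7 kcal/mol below the complex of the two partners; C8-O4 measures 1.47 Å (bond order 0.89), N9-C5 measures 1.50 Å (0.93). The path goes on beyond the point at 99% of that stretch: the energy there is still 6.2 kcal/mol above the minimum at the product end of the path. The step as a whole comes out with a reaction energy of -17.9 kcal/mol between the minima at the two ends of the path, in electronic energy at B3LYP-D3(BJ)/def2-SVP in the gas phase. For steps of this kind the more reliable ωB97M-V/def2-TZVP puts the reaction energy about 7 kcal/mol lower than B3LYP-D3(BJ)/def2-SVP does, which would make it about -25 kcal/mol for this step.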